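The forecaster saw the drawn structures and the bonds that change, and nothing from the calculation: no energy, no length, no charge. The step on the page is `[N-:4]=[N+:8]=[O:9].C/[CH:1]=[CH:7]/C1OCCO1>>C[C@H:1]1[O:9][N:8]=[N:4][C@@H:7]1C1OCCO1`. As drawn, from left to right, this step is a 1,3-dipolar cycloaddition of nitrous oxide to an alkene. Partner A is `[N-:4]=[N+:8]=[O:9]`, which bears N4, N8 and O9, and partner B is `C/[CH:1]=[CH:7]/C1OCCO1`, which bears C1 and C7.

Start with what the drawing shows. Partner A is a chain of three atoms, N4, N8 and O9, with the formal negative charge on N4 and the formal positive charge on N8. Partner B has a carbon-carbon double bond between C1 and C7, with a methyl group on C1 and a dioxolane ring on C7. Two bonds form, O9-C1 and N4-C7, and they close a five-membered ring made of C1, O9, N8, N4 and C7. In the same step C1-C7 drops to a single bond, and O9-N8 drops to a single bond. The product keeps the methyl group on C1 and the dioxolane ring on C7, and N8 sits in the new ring between O9 and N4.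

From these structures the forecaster reasoned that bending partner A would cost a good deal of energy. It thought that the methyl group and the dioxolane ring would do little to help the reaction along. The forecaster judged the barrier from these points and named a figure for it. It reasoned that N4 would be the readier end of the chain. It also reasoned that O9 would be reluctant to give up its double bond to N8. The forecaster expected the nitrogen-carbon contact to be the tighter of the two at the saddle point, and it named a distance for each. Closing the ring was expected to release only a moderate amount of energy. The forecaster concluded that the transition state should sit roughly midway between reactants and product.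

Now for the calculation, taken in the order a chemist at a desk would ask: what the step is worth, how high the climb is, where the energy goes, and what the saddle point looks like. For the energies below, unless something else is named, an energy here is an electronic energy at ωB97M-V/def2-TZVP on geometries from B3LYP-D3(BJ)/def2-SVP in the gas phase and a barrier is counted from the separated molecules. Closing the ring comes with a -15.0 kcal/mol reaction energy between the separate, relaxed molecules of the two sides, in electronic energy at ωB97M-V/def2-TZVP//B3LYP-D3(BJ)/def2-SVP in the gas phase.

How high is the climb? The optimised saddle point has a single imaginary frequency of 434i cm-1, and the path has a single stage. One figure for the climb is a barrier of 22.2 kcal/mol above the separated molecules, in electronic energy at B3LYP-D3(BJ)/def2-SVP in the gas phase. The other figure is a barrier of 27.4 kcal/mol above the separated molecules, in electronic energy at ωB97M-V/def2-TZVP//B3LYP-D3(BJ)/def2-SVP in the gas phase. The blind forecast of 28.0 kcal/mol for the barrier in electronic energy above the separated molecules at ωB97M-V/def2-TZVP//B3LYP-D3(BJ)/def2-SVP in the gas phase turned out 0.6 kcal/mol too high, which counts as a hit.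

Where does the energy go? Next comes the price of reshaping the two molecules. The electronic distortion energy of partner B at B3LYP-D3(BJ)/def2-SVP in the gas phase, 9.9 kcal/mol, is smaller than that of partner A, 33.1 kcal/mol. Against that stands an electronic interaction energy of -20.9 kcal/mol between the two distorted partners at the transition state at B3LYP-D3(BJ)/def2-SVP in the gas phase.

Then the orbitals of the two molecules. Partner B offers the HOMO of partner B at -6.9 eV at B3LYP-D3(BJ)/def2-SVP and the LUMO of partner B at 0.4 eV at B3LYP-D3(BJ)/def2-SVP. Partner A offers the HOMO of partner A at -9.4 eV at B3LYP-D3(BJ)/def2-SVP and the LUMO of partner A at -0.5 eV at B3LYP-D3(BJ)/def2-SVP. The gap from the HOMO of partner B to the LUMO of partner A at B3LYP-D3(BJ)/def2-SVP, 6.4 eV, is smaller than the gap from the HOMO of partner A to the LUMO of partner B at B3LYP-D3(BJ)/def2-SVP, 9.7 eV. For the figures on charge and bonding from here on, bond orders are Wiberg bond orders in the IAO basis and charges are IAO charges, at B3LYP-D3(BJ)/def2-SVP. At the saddle point, partner B has given up 0.16 e of charge at the transition state, and partner A has taken up 0.16 e of charge at the transition state.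

That leaves the geometry. The contact at the oxygen end shows an O9-C1 distance of 2.11 Å at the transition state. The forecast of 2.35 Å for O9-C1 turned out 0.24 Å too long. At the nitrogen end the structure shows an N4-C7 distance of 2.03 Å. The forecast of 2.15 Å for N4-C7 turned out 0.12 Å too long, which counts as a hit. The finished ring has an O9-C1 distance of 1.45 Å at the product end of the path and an N4-C7 distance of 1.47 Å.

How far has the bonding come at the saddle point? The two new bonds stand at O9-C1 with a bond order of 0.32 at the transition state and N4-C7 with a bond order of 0.42. The bonds of the starting molecules stand at O9-N8 with a bond order of 1.40, C1-C7 with a bond order of 1.47 and N4-N8 with a bond order of 2.10. As for the motion across the saddle point, of the stretching of the two forming bonds in the imaginary mode, O9-C1 makes up 47%. O9-C1 stands at 34% of its change in bond order at the transition state, and N4-C7 stands at 43% of its change in bond order. The two forming bonds have made 39% of their change in bond order on average. The blind forecast that the transition state would be central does not hold: the saddle point is early.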